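`C[C@@H:2]1[CH2:1][C:6](CC#N)=[N:3]1>>C/[CH:2]=[N:3]\[C:6](CC#N)=[CH2:1]`

`CN(C)C(=O)[C:6]1=[N:3][C@H:2](C)[CH2:1]1>>CN(C)C(=O)[C:6](=[CH2:1])/[N:3]=[CH:2]\C`

One class holds both reactions shown: taken from left to right as drawn, either one is a four-electron ring opening of a 1-azetine.

The cyanomethyl member and the dimethylcarbamoyl member differ in one group on C6: a cyanomethyl group in the one, a dimethylcarbamoyl group in the other. The cyanomethyl group is joined to C6 through its methylene carbon, the dimethylcarbamoyl group through its carbonyl carbon. On the left-hand side of each reaction stands a four-membered ring of C1, C2, N3 and C6, with a double bond between C6 and N3 and a methyl group on C2. On the right-hand side stands an open chain: C1 is a terminal methylene joined to C6, and N3 links C6 to C2, which carries the methyl group. In both members C1-C2 breaks and the ring is gone. C1-C6 rises to a double bond, N3-C2 rises to a double bond, and C6-N3 drops to a single bond. On each side the changed group stands directly on C6, an atom whose bonds change: a ring atom on the left-hand side, the atom shared by the C1-C6 and C6-N3 bonds on the right-hand side.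

Lower means more negative or less positive, and a lower member is named only where the two differ by more than 1.0 kcal/mol; the structures of reactants and products were optimised once, in the gas phase, and both media use them; one definition serves both members: right-hand side less left-hand side, taken between the reactant and the product, each at its lowest located minimum; what is compared throughout is the electronic reaction energy at B3LYP-D3(BJ)/def2-SVP.

The reaction energies in the gas phase are -5.9 kcal/mol (the cyanomethyl member) and -3.5 kcal/mol (the dimethylcarbamoyl member): a difference of 2.4 kcal/mol, and the cyanomethyl member lies lower.

In a conductor-like polarizable continuum model of toluene, -5.3 kcal/mol is computed as the reaction energy of the cyanomethyl member, -3.7 kcal/mol as that of the dimethylcarbamoyl member; the two differ by 1.6 kcal/mol, with the cyanomethyl member the lower.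

On paper, the dimethylcarbamoyl member's reaction forwards and the cyanomethyl member's backwards add up to an exchange, whose energy is the dimethylcarbamoyl member's reaction energy less the cyanomethyl member's.

Between the gas phase and the conductor-like model of toluene the shifts in reaction energy are +0.6 kcal/mol for the cyanomethyl member, -0.2 kcal/mol for the dimethylcarbamoyl member; the difference between the two changes by 0.8 kcal/mol, from +2.4 kcal/mol to +1.6 kcal/mol.

From 264 reactions of this class 313 pairs were formed and counted: by size, reaction energies shift by 0.5 kcal/mol in the median and differences change by 0.2 kcal/mol; eight in ten differences change by no more than 0.5 kcal/mol; a lower member can be named in the gas phase in 232 pairs: in the conductor-like model of toluene the same member is lower in 225, the other in none, and the call is too close in 7; this pair was itself counted for the class.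

For a pair of the class that was not counted, the difference in the conductor-like model of toluene can be put equal to the one in the gas phase, a rule that is off by 0.5 kcal/mol or less eight times out of ten; of the 232 ranked pairs the ranking survives in 225; one reaction energy alone shifts by 0.5 kcal/mol in the median, at least double the 0.2 kcal/mol of a difference; the counts compare one setting with the other and give no verdict on the continuum model.

In this pair the difference changes by 0.8 kcal/mol, outside the rule's 0.5 kcal/mol; the ranking is the same both times: the cyanomethyl member lies lower in the gas phase and in the conductor-like model of toluene.

How often such an estimate holds was counted on some computed cases of the class; for further cases it may hold less often.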